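In `Clc1ccccc1[C:7](=[O:5])/[CH:4]=[CH:9]\[O:3][SiH3:8]` the silyl group sits on O3, O3 is bonded to C9, and C9 is joined to C4 by a double bond; C4 is bonded to C7, which carries the carbonyl oxygen O5. The partner `CC(C)[C:7](=[O:5])/[CH:4]=[CH:9]\[O:3][SiH3:8]` has the same chain and carries an isopropyl group on C7 where the first carries a 2-chlorophenyl group. The step as drawn is `Clc1ccccc1[C:7](=[O:5])/[CH:4]=[CH:9]\[O:3][SiH3:8]>>Clc1ccccc1/[C:7]([O:5][SiH3:8])=[CH:4]/[CH:9]=[O:3]`: the silyl group passes from O3 to O5. O5-Si8 forms and O3-Si8 breaks. In the same step, O5-C7 drops to a single bond, C7-C4 rises to a double bond, C4-C9 drops to a single bond and C9-O3 rises to a double bond. The varied group stands on C7, next to O5, the oxygen that takes up the silicon.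

The forecaster reasoned that negative charge would gather on O5 and C7 at the transition state. It argued that a group on C7 able to accept this charge would lower the barrier. The forecaster thought that the isopropyl group would push electron density toward C7 and mildly disfavor this charge. The forecaster expected the 2-chlorophenyl ring to spread the charge through conjugation with C7. Its ortho chlorine was thought to pull electrons inductively and stabilize the backbone further. The forecaster judged that conjugation in the aryl reactant would cancel part of this gain. The forecaster concluded that the 2-chlorophenyl member would have the lower barrier, and it guessed a size for the gap.

Energies are given in electronic energy at ωB97M-V/def2-TZVP//B3LYP-D3(BJ)/def2-SVP in the gas phase, unless something else is named, and a barrier is counted from the minimum at the reactant end of the path. The blind forecast that the 2-chlorophenyl member would have the lower barrier does not hold: the barrier in electronic energy above the minimum at the reactant end of the path at ωB97M-V/def2-TZVP//B3LYP-D3(BJ)/def2-SVP in the gas phase for the isopropyl member, 4.7 kcal/mol, is lower than that for the 2-chlorophenyl member, 6.2 kcal/mol. On the size of the gap, the blind forecast of 1.5 kcal/mol for the gap by which the 2-chlorophenyl member would lie below the other, both barriers taken in electronic energy above the minimum at the reactant end of the path at ωB97M-V/def2-TZVP//B3LYP-D3(BJ)/def2-SVP in the gas phase, came out 3.0 kcal/mol too large. In the calculation, the barrier in electronic energy above the minimum at the reactant end of the path at ωB97M-V/def2-TZVP//B3LYP-D3(BJ)/def2-SVP in the gas phase of the isopropyl member lies 1.5 kcal/mol below that of the 2-chlorophenyl member.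

At each transition state two bonds carry the question: O5-Si8, beside the changed group, and O3-Si8 at the other end of the chain. Bond orders are Wiberg bond orders in the IAO basis and charges are IAO charges, at B3LYP-D3(BJ)/def2-SVP. The comparison takes in these two bonds and the three atoms they join. The two members are about the same in the mean share of their change in bond order that the two forming and breaking bonds have made, the charge on O5, the charge on O3, the charge on Si8 and the synchronicity, all at the transition state. On the position along the path, the transition state is central in both members.

The ends of the path remain. The 2-chlorophenyl member ends its step with a reaction energy of 1.6 kcal/mol in electronic energy between the minima at the two ends of the path at ωB97M-V/def2-TZVP//B3LYP-D3(BJ)/def2-SVP in the gas phase for the 2-chlorophenyl member. The isopropyl member ends with a reaction energy of 0.6 kcal/mol in electronic energy between the minima at the two ends of the path at ωB97M-V/def2-TZVP//B3LYP-D3(BJ)/def2-SVP in the gas phase for the isopropyl member.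

One further pair of barriers closes the comparison. The 2-chlorophenyl member has a barrier for the 2-chlorophenyl member of 5.7 kcal/mol in electronic energy above the minimum at the reactant end of the path at B3LYP-D3(BJ)/def2-SVP in the gas phase. The isopropyl member has a barrier for the isopropyl member of 5.2 kcal/mol in electronic energy above the minimum at the reactant end of the path at B3LYP-D3(BJ)/def2-SVP in the gas phase.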